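How high is the barrier when `N#CC[C@@H:4]1[CH2:9][CH2:5][C:3]1=O` comes apart, and what does its transition state look like?

The forecaster's first thought on seeing the structures was that the two ring bonds would not stretch evenly. To follow that thought, read the drawing with me, slowly and atom by atom. The ring of `N#CC[C@@H:4]1[CH2:9][CH2:5][C:3]1=O` is four-membered. C3 is the carbonyl carbon, C4 carries the cyanomethyl group, and C9 and C5 are the two methylene carbons of the ring. Going round the ring, C3 is joined to C4, C4 to C9, C9 to C5, and C5 back to C3. Two bonds break, C5-C9 and C4-C3. C5-C3 rises to a double bond, and C9-C4 rises to a double bond. So C3 and C5 leave with the oxygen as the ketene `C=C=O`, while C4 and C9 leave with the side chain as the alkene `C=CCC#N`. As drawn, from left to right, this step is a [2+2] cycloreversion of a cyclobutanone to a ketene and an alkene.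

Three questions organise everything from here: how high the climb is, how long the two breaking bonds are at the top, and where along the path the top lies. Let us go back to the forecaster and take them in that order.

The forecaster reasoned that two ring bonds would have to break, and that the payback would come only once the new pi bonds were in place. It expected a barrier shaped by that debt.

The forecaster reasoned that C3 would keep contact with C4 as long as possible. It thought this because the central carbon of the developing ketene should be electrophilic and could interact with the forming pi system. That should leave C4-C3 only moderately stretched at the transition state. The forecaster reasoned that C5-C9 would stretch furthest, in the mistaken belief that it would lie far from any stabilizing group; in fact C5 is bonded directly to the carbonyl carbon. It expected C5-C9 to be clearly longer than C4-C3 at the transition state. The forecaster judged that the cyanomethyl group would give C4 only weak inductive help. It thought this group might slightly encourage C4-C3 to loosen, but it expected no reversal of the unevenness. The forecaster concluded that the transition state would be central.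

Now we can open the calculation and go through the same three questions, beginning with the height of the climb. Barriers are counted from the minimum at the reactant end of the path; unless something else is named they are given in electronic energy, in the gas phase, at ωB97M-V/def2-TZVP//B3LYP-D3(BJ)/def2-SVP. The calculation gives a 57.1 kcal/mol barrier in electronic energy above the minimum at the reactant end of the path at ωB97M-V/def2-TZVP//B3LYP-D3(BJ)/def2-SVP in the gas phase. The blind forecast of 55.0 kcal/mol for the barrier in electronic energy above the minimum at the reactant end of the path at ωB97M-V/def2-TZVP//B3LYP-D3(BJ)/def2-SVP in the gas phase was 2.1 kcal/mol too low.

Next comes the geometry at the top of that climb. The optimised structure there has a single imaginary frequency of 461i cm-1.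

Take the bond between the two methylene carbons. The path opens with C5-C9 measuring 1.56 Å at the reactant end of the path and reaches C5-C9 measuring 2.49 Å at the transition state. The forecast of 2.35 Å for C5-C9 was 0.14 Å too short, which counts as a hit.

Now for the bond between the carbonyl carbon and its ring neighbour bearing the side chain. The path opens with C4-C3 measuring 1.54 Å at the reactant end of the path and reaches C4-C3 measuring 1.78 Å at the transition state. The forecast of 1.95 Å for C4-C3 was 0.17 Å too long.

That leaves the third question, where the top lies, and for this we need a measure of bonding. By bond order is meant the Wiberg bond order in the IAO basis, by charge the IAO charge, at B3LYP-D3(BJ)/def2-SVP. The two breaking bonds show a bond order of 0.32 for C5-C9 at the transition state and a bond order of 0.57 for C4-C3. The other pair of ring bonds shows a bond order of 1.42 for C5-C3 and a bond order of 1.30 for C9-C4. Turning to the motion across the saddle, C5-C9 makes up 25% of the stretching of the two breaking bonds in the imaginary mode, and C4-C3 makes up 75% of the stretching of the two breaking bonds in the imaginary mode. Along the path the bonds change in one stage, with a synchronicity of 0.74 at the transition state.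

How far has each breaking bond come? C5-C9 stands at 68% of its change in bond order at the transition state, and C4-C3 stands at 40% of its change in bond order. C5-C9 is further along than C4-C3 at the transition state. On average the two breaking bonds stand at 54% of their change in bond order at the transition state. The blind forecast that the transition state would be central holds: the transition state is central.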